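`Fc1ccccc1[C:6]#[N+:2][CH2-:8].Fc1cc(F)cc([C:4]#[N:7])c1`

A fluorinated phenyl ring sits directly on C6 and on C4 in `Fc1ccccc1[C:6]#[N+:2][CH2-:8].Fc1cc(F)cc([C:4]#[N:7])c1>>Fc1cc(F)cc([C:4]2=[N:7][CH2:8][N:2]=[C:6]2c2ccccc2F)c1`. As drawn, from left to right, this step is a 1,3-dipolar cycloaddition of a nitrile ylide to a cyano group. One reactant is the ylide, whose chain runs from C6 through N2 to C8. C6 carries a phenyl ring with a single fluorine, placed on the ring carbon next to the one bonded to C6. A triple bond links C6 to N2, N2 bears the formal positive charge, and C8 is a methylene end with two hydrogens and the formal negative charge. The other reactant has its cyano group, with C4 triple-bonded to N7, on a phenyl ring with two fluorines, each meta to the ring carbon bonded to C4. Two bonds form: C6-C4 joins the aryl-bearing carbon of the ylide to the cyano carbon, and C8-N7 joins the methylene end to the cyano nitrogen. C4-N7, triple in the reactant, is drawn double in the product, and the carbon-nitrogen triple bond of the ylide is also drawn double there. The product holds a five-membered ring made up of C4, N7, C8, N2 and C6 in that sequence. Its methylene carbon C8 stands between the two nitrogens, and the product is drawn with no formal charges. Every structure stays as optimised in the gas phase; a solvent model changes the energy alone; as its zero a barrier has the separated molecules; the level is B3LYP-D3(BJ)/def2-SVP throughout, and the kind of energy is electronic. From the gas phase to a conductor-like polarizable continuum model of acetonitrile this step's barrier goes from 3.0 kcal/mol to 5.4 kcal/mol; the shift with the change of medium is +2.4 kcal/mol. With 34 steps of this class counted, this change of medium moves the barrier by +2.0 kcal/mol in the median; +0.4 kcal/mol to +3.8 kcal/mol covers eight of ten steps; this step is not one of the counted; it lies within that span. Where a further step of this class comes in, add 2.0 kcal/mol to the value in the gas phase, and the result estimates that step's barrier in the conductor-like model of acetonitrile; the margin that goes with the estimate is 1.8 kcal/mol (so far does the span reach from its median); the margin speaks of the shift alone and leaves open whether the continuum model is right; at 1.8 kcal/mol the margin is over half of the median's 2.0 kcal/mol: the rule says which way the barrier shifts rather than how far. Taking this step as the case, 3.0 kcal/mol plus 2.0 kcal/mol is 5.0 kcal/mol; computed in the conductor-like model of acetonitrile, the barrier is 5.4 kcal/mol; the gap, 0.4 kcal/mol, lies inside the margin; the barrier in the gas phase, left as it is, lies 2.4 kcal/mol from the value computed in the conductor-like model of acetonitrile.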